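`[H]/N=[C:1](\[O:9][CH:5]=C)[NH2:2]`

Three bonds carry this fragmentation: N2-C5 forms, while C5-O9 breaks and C1-N2 breaks. The reactant `[H]/N=[C:1](\[O:9][CH:5]=C)[NH2:2]` has a carbon, C1, that bears an imino nitrogen, the amino nitrogen N2 and the oxygen O9; O9 in turn holds the vinyl carbon C5. The products are `N=[C:1]=[O:9]` and `C=[CH:5][NH2:2]`. Read from the drawings, the vinyl group leaves O9 and ends on N2, and N2 then departs from C1 with it. C1 keeps O9, and the C1-O9 bond, drawn single in the reactant, rises to a double bond in the product. The reacting atoms C1, N2, C5 and O9 form a ring of four atoms at the transition state.

The drawings leave several matters open. Where along the path does the transition state lie? Do the making of the new bond at C5 and the breaking of the old one there go side by side, or one after the other? What is the state of the link between C1 and N2 when the energy is at its top? And how high is that top?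

Two conventions are needed for the discussion. On the electronic descriptors, by bond order is meant the Wiberg bond order in the IAO basis, by charge the IAO charge. On the energies, the level is B3LYP-D3(BJ)/def2-SVP in the gas phase and the energies are given in electronic energy, unless something else is named; a barrier is counted from the minimum at the reactant end of the path.

The place to look is the vinyl carbon C5, which stands between the oxygen it is to give up and the nitrogen it is to take. As to the position of the saddle point, the transition state comes at 35% of the stretch of the path in which the bonds change. The state of the molecule there is as follows: 35% into the stretch of the path in which the bonds change, the electronic energy at B3LYP-D3(BJ)/def2-SVP in the gas phase stands at 57.3 kcal/mol above the minimum at the reactant end of the path; N2-C5 is 1.77 Å long (bond order 0.59), C5-O9 is 1.75 Å long (0.52), C1-N2 is 1.47 Å long (0.88). For the two bonds at C5 the calculation is explicit: along the path N2-C5 and C5-O9 change together. The third bond is a separate matter, and here along the path C1-N2 lags behind N2-C5.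

The height of the top is the next question. The path's own value is a 57.3 kcal/mol barrier in electronic energy above the minimum at the reactant end of the path at B3LYP-D3(BJ)/def2-SVP in the gas phase. A single-point evaluation on the same geometries returns a 56.7 kcal/mol barrier in electronic energy above the minimum at the reactant end of the path at ωB97M-V/def2-TZVP//B3LYP-D3(BJ)/def2-SVP in the gas phase. What is shown by these two values is the cost of this one four-membered route; nothing is shown about any alternative route, none having been examined.

What remains to be inspected is the product end, where the attention moves from C5 to the contact between C1 and N2, the only link that still joins the two fragments as drawn. At that end of the path, 100% into the stretch of the path in which the bonds change, the electronic energy at B3LYP-D3(BJ)/def2-SVP in the gas phase stands at 4.7 kcal/mol above the minimum at the reactant end of the path; N2-C5 is 1.39 Å long (bond order 1.13), C5-O9 is 2.69 Å long (0.00), C1-N2 is 2.24 Å long (0.13).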